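Put yourself in the forecaster's seat, with nothing but two drawings in front of you. The forecaster thought at once of a ring closure over four atoms. What do the drawings show? The open chain is `C/[N:3]=[C:9](\N)[C:2](O)=[CH2:4]`, and the ring is `C[N:3]1[CH2:4][C:2](O)=[C:9]1N`. You can read the connectivity straight off the labels. N3 carries a methyl group and is doubly bonded to C9. C9 bears the amino group and is joined to C2. C2 bears the hydroxyl group and is doubly bonded to the methylene carbon C4. In the ring, C4-N3 is the new bond. C2-C4 drops to a single bond, C9-C2 rises to a double bond, and C9-N3 drops to a single bond. Four atoms change their bonding, and these same four atoms make up the ring.

How did the forecaster go on from there? The forecaster reasoned that the closure would trade a delocalized open chain for a small ring and should therefore cost energy. It reasoned that such a costly closure should place the transition state late on the way, with the new bond already substantially made. The forecaster expected the barrier to be that of the all-carbon parent closure, shifted only slightly by the substituents. In the forecaster's view the amino and hydroxyl groups would support the open chain and the ring alike, so that they should tip the balance to neither side. The forecaster thought that the methyl group on nitrogen would add a small resistance to the twisting. On the length of the forming bond, the forecaster argued that a bond from carbon to nitrogen should be shorter than one between two carbons, and it reasoned that the distance at the transition state should shrink accordingly.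

Now you turn to the calculation, geometry before energy. At the saddle point the four reacting atoms form a ring of four, and the calculation gives a C4-N3 distance of 2.01 Å at the transition state. At the far side of the path it gives a C4-N3 distance of 1.50 Å at the product end of the path. The saddle point carries a single imaginary frequency of 609i cm-1. How do the four bonds share the work? You need a convention before you can say: the bond orders are of Wiberg's kind, in the IAO basis and the charges are IAO charges, at B3LYP-D3(BJ)/def2-SVP. For the new bond the calculation gives a bond order of 0.59 for C4-N3 at the transition state, and C4-N3 has covered 59% of the way to its product bond order. The three bonds of the old chain show a bond order of 1.28 for C2-C4, a bond order of 1.38 for C9-C2 and a bond order of 1.30 for C9-N3. As for the course of the change, along the path the bonds change in one stage. What about the two atoms that meet? The carbon end goes from a charge of -0.37 e on C4 at the reactant end of the path to a charge of -0.19 e on C4 at the transition state. The nitrogen end goes from a charge of -0.37 e on N3 at the reactant end of the path to a charge of -0.29 e on N3 at the transition state.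

Only now does the question of height come up, and it needs its own convention: unless something else is named, an energy here is an electronic energy at ωB97M-V/def2-TZVP on geometries from B3LYP-D3(BJ)/def2-SVP in the gas phase, and a barrier is counted from the minimum at the reactant end of the path. How high is the saddle point? The calculation gives three answers for one geometry: the same saddle point gives a barrier in electronic energy above the minimum at the reactant end of the path in the gas phase of 56.5 kcal/mol at B3LYP-D3(BJ)/def2-SVP, 58.5 kcal/mol at M06-2X/def2-TZVP and 56.8 kcal/mol at ωB97M-V/def2-TZVP. And where does the ring lie against the open chain? The calculation gives a reaction energy of 27.5 kcal/mol in electronic energy between the minima at the two ends of the path at ωB97M-V/def2-TZVP//B3LYP-D3(BJ)/def2-SVP in the gas phase.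

That leaves the three guesses, which you can take one at a time. On the forming bond: the blind forecast of 2.05 Å for C4-N3 at the transition state came out 0.04 Å too long, which counts as a hit. On the place of the saddle point along the path: the blind forecast that the transition state would be late does not hold: the transition state is central. On the height: the blind forecast of 45.0 kcal/mol for the barrier in electronic energy above the minimum at the reactant end of the path at ωB97M-V/def2-TZVP//B3LYP-D3(BJ)/def2-SVP in the gas phase came out 11.8 kcal/mol too low.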